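`COc1ccc[c:3](OC)[c:2]1[NH:4][C:8](=[O:5])[c:7]1ccc(-c2cc(Cl)ccc2Cl)[o:1]1`

We begin at C8-N4, the bond joining the carbonyl carbon to the nitrogen, and this is the bond that turns. Here is the molecule: `COc1ccc[c:3](OC)[c:2]1[NH:4][C:8](=[O:5])[c:7]1ccc(-c2cc(Cl)ccc2Cl)[o:1]1` What happens here is a turn around the carbon-nitrogen bond in an N-aryl amide. At one end of the bond, N4 carries H4 and a benzene ring through C2, with a methoxy group on each carbon flanking C2, one of them on C3. At the other end, C8 carries O5 and a furan ring through C7, with O1 in that ring beside C7 and a dichlorophenyl group on the far side of O1. Behind both geometries and energies stands a neural network potential named OrbMol v2.

The forecaster, who saw the kind of step, the drawing and a short note on the start, and no number, took C8-N4 to begin in the usual arrangement, with C2 on the carbonyl side and H4 pointing away from O5, where H4 could pick up weak electrostatic contacts with O1 and the methoxy oxygens. It reasoned that the ring with two ortho methoxy groups should twist almost perpendicular to the amide plane, leaving the nitrogen lone pair to the carbonyl and keeping the partial double bond fairly strong. Against this it weighed the electron-rich furan donating into C8 and the aryl group on nitrogen, both likely to trim the barrier, and it settled a little below a simple alkyl secondary amide. At the saddle point it pictured the nitrogen pyramidalizing and its lone pair leaving conjugation, which would stretch C8-N4 toward a single-bond length. For the end form it put H4 facing O5 and the aryl ring pushed toward the furan, losing the earlier contacts and adding crowding and an unfavorable arrangement of amide dipoles. Some stacking of the ring against the furan seemed to win a little back, and the forecaster placed the end clearly above the start.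

Now we read the calculation along the path. C8-N4 stands at 1.44 Å in the transition state, against 1.36 Å in the first minimum and 1.37 Å in the second minimum. The forecast of 1.44 Å for the axis at the saddle point met the computed value. The sum of the three bond angles at N4 reads about 335° at the transition state, against 358° in the first minimum and 359° in the second minimum. The torsion O5-C8-N4-H4 passes from about 170° in the first minimum to 60° at the saddle point and to about 10° in the second minimum. The torsion O5-C8-N4-C2 reads -64° at the saddle, against about 5° in the first minimum and about -155° in the second minimum. C2 and H4 trade places: C2 is on the side of O5 in the first minimum, H4 in the second minimum. At the transition state C2 and H4 straddle the carbonyl plane and lean toward O5. Two neighbouring bonds go on the board as well: C8-O5 moves from 1.21 Å through 1.20 Å in the transition structure to 1.22 Å, and C8-C7 is 1.48 Å in the first minimum, 1.47 Å at the saddle and 1.48 Å in the second minimum. The contact H4···O1 runs from 2.3 Å in the first minimum to 3.4 Å at the saddle and to 3.8 Å in the second minimum. A turn about C2-N4 comes with the motion, and the tilt about C2-N4, counted from flat, reads about 45° at the saddle point, against about 60° in the first minimum and about 40° in the second minimum.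

Now the energies. Values are gas-phase electronic energy, measured from the starting form. We reach a saddle point 12.8 kcal/mol above the start. The path was traced from a single starting conformer. The guess of 17.0 kcal/mol for the barrier proved 4.2 kcal/mol too high. The step ends 1.2 kcal/mol above its start, which leaves a barrier of 11.6 kcal/mol for the way back. The guess for the end minus the start, 5.5 kcal/mol, ended up 4.3 kcal/mol too high. Just one of the two paths over the top was followed. We write one last line under the path. OrbMol v2 was built to copy ωB97M-V in def2-TZVPD.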